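`CC(C)/[CH:7]=[S+:4]/[O-:9].CC/[CH:8]=[CH:6]\C>>CC[C@H:8]1[O:9][S:4][C@@H:7](C(C)C)[C@H:6]1C`

`CC(C)/[CH:7]=[S+:4]/[O-:9].C/[CH:6]=[CH:8]\C(F)(F)F>>CC(C)[C@H:7]1[S:4][O:9][C@@H:8](C(F)(F)F)[C@H:6]1C`

Taken from left to right as drawn, the one reaction is a 1,3-dipolar cycloaddition of a sulfine (a thiocarbonyl oxide) to an alkene and so is the other.

What stays the same in both reactions is the sulfine on the left-hand side, `CC(C)/[CH:7]=[S+:4]/[O-:9]`: C7 carries an isopropyl group and a double bond to S4, and S4 carries O9, with a formal positive charge on S4 and a formal negative charge on O9. Its partner on the left-hand side is an alkene with a C6-C8 double bond and a methyl group on C6: `CC/[CH:8]=[CH:6]\C` in the ethyl member, `C/[CH:6]=[CH:8]\C(F)(F)F` in the trifluoromethyl member. The right-hand side is a single molecule in each case, `CC[C@H:8]1[O:9][S:4][C@@H:7](C(C)C)[C@H:6]1C` for the ethyl member and `CC(C)[C@H:7]1[S:4][O:9][C@@H:8](C(F)(F)F)[C@H:6]1C` for the trifluoromethyl member, built around a five-membered ring of C6, C7, S4, O9 and C8. Two bonds form in both reactions: C7-C6 and O9-C8. C7-S4 drops to a single bond, C6-C8 drops to a single bond, and the formal charges on S4 and O9 are gone. The one group that is changed stands on C8: ethyl in the ethyl member, trifluoromethyl in the trifluoromethyl member. On both sides it sits directly on C8, one of the atoms whose bonds change: an alkene carbon on the left-hand side, a ring carbon bonded to O9 on the right-hand side.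

Lower means more negative or less positive, and a lower member is named only where the two differ by more than 1.0 kcal/mol; a reaction energy is, for both members, the difference between the separate, relaxed molecules of the two sides, left-hand side subtracted from right-hand side; the four reaction energies are electronic energies, computed at B3LYP-D3(BJ)/def2-SVP; reactants and products keep their gas-phase structures, and the solvent model is applied to these in a single-point calculation.

In the gas phase the ethyl member shows a reaction energy of -45.3 kcal/mol, the trifluoromethyl member one of -42.9 kcal/mol; the difference comes to 2.4 kcal/mol, and the lower value belongs to the ethyl member.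

Taken in a conductor-like polarizable continuum model of acetonitrile, the reaction energy is -42.4 kcal/mol in the ethyl member's case and -39.6 kcal/mol in the trifluoromethyl member's; the ethyl member's reaction energy is the lower of the two, by 2.8 kcal/mol.

The trifluoromethyl member's reaction energy less the ethyl member's equals the energy of an exchange on paper, in which the trifluoromethyl member's reaction runs forwards and the ethyl member's backwards.

On going from the gas phase to the conductor-like model of acetonitrile the reaction energy of the ethyl member shifts by +2.9 kcal/mol, the one of the trifluoromethyl member by +3.3 kcal/mol: the difference goes from +2.4 kcal/mol to +2.8 kcal/mol, a change of 0.4 kcal/mol.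

For this class the count runs over 480 pairs, which draw on 376 reactions: the median shift of a reaction energy is 3.4 kcal/mol in size, the median change of a difference 0.6 kcal/mol; eight in ten differences change by 1.1 kcal/mol or less; a lower member can be named in the gas phase in 374 pairs: in the conductor-like model of acetonitrile the same member is lower in 338, the other in none, and the call is too close in 36; this pair was itself counted.

Looking ahead to the next pair of this class, no correction is applied: the difference in the gas phase is taken over in the conductor-like model of acetonitrile, and eight times out of ten that misses by 1.1 kcal/mol or less; the ranking is kept in 338 of 374 ranked pairs; single reaction energies are shifted at least twice as much, 3.4 kcal/mol against 0.6 kcal/mol in the median; the accuracy of the continuum model is not what these counts test.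

Held against that rule, this pair's difference changes by 0.4 kcal/mol, within the rule's 1.1 kcal/mol; the ethyl member stays the lower member, in the gas phase and in the conductor-like model of acetonitrile.

How often such an estimate holds was counted on some computed cases of the class; for further cases it may hold less often.

The def2-SVP basis is too small for the bonds of oxidised sulfur. With the geometries unchanged, a better level, ωB97M-V/def2-TZVP, gives gas-phase reaction energies of -37.4 kcal/mol for the ethyl member and -34.2 kcal/mol for the trifluoromethyl member.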